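`C/[CH:2]=[CH:1]/[CH-:3][N+:7](c1ccc(C#N)cc1)=[CH2:6]>>C[C@H:2]1[CH2:6][N:7](c2ccc(C#N)cc2)[CH:3]=[CH:1]1`

`CC(C)C[N+:7](=[CH2:6])[CH-:3]/[CH:1]=[CH:2]/C>>CC(C)C[N:7]1[CH2:6][C@H:2](C)[CH:1]=[CH:3]1`

As drawn, from left to right, either reaction is a 1,5-electrocyclisation of a C-vinyl azomethine ylide.

The single change between the two structures is the group on N7. The 4-cyanophenyl member has a benzene ring there, bonded directly to N7 and carrying a cyano group at the position opposite that bond; the isobutyl member has a branched saturated chain of four carbons, joined to N7 through its methylene carbon. Everything else is common to the two reactants. Each is an open chain of five atoms, C6, N7, C3, C1 and C2: the methylene end C6 is drawn double-bonded to the positively charged N7, C3 bears the formal negative charge, and C3 carries the vinyl unit of C1 and C2, whose terminal carbon C2 holds a methyl group. One new bond forms, C6-C2, between the two ends of that chain, and no bond breaks. N7-C6 drops to a single bond, C1-C2 drops to a single bond, and C3-C1 rises to a double bond. The varied group sits on N7, next to C6, which is one end of the new bond. The products are neutral five-membered rings with one nitrogen and one carbon-carbon double bond, and each keeps its member's group on the ring nitrogen.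

Gaps of 1.0 kcal/mol or less are left uncalled; the kind of energy and the medium stay the same throughout: electronic energy, in the gas phase; one set of geometries, from B3LYP-D3(BJ)/def2-SVP, serves both levels; for either member a barrier is the height above the reactant at its lowest located minimum. At B3LYP-D3(BJ)/def2-SVP one finds a barrier of 8.4 kcal/mol for the 4-cyanophenyl member and of 11.3 kcal/mol for the isobutyl member; between the two lies a gap of 2.9 kcal/mol, the 4-cyanophenyl member being the lower. The barriers at ωB97M-V/def2-TZVP are 7.2 kcal/mol for the 4-cyanophenyl member and 9.4 kcal/mol for the isobutyl member; the gap is 2.2 kcal/mol, and the lower barrier is the 4-cyanophenyl member's. Between B3LYP-D3(BJ)/def2-SVP and ωB97M-V/def2-TZVP the two barriers move by -1.2 kcal/mol (the 4-cyanophenyl member) and -1.9 kcal/mol (the isobutyl member); the gap between the two, counted as the isobutyl member's barrier less the 4-cyanophenyl member's, changes from +2.9 kcal/mol to +2.2 kcal/mol, by 0.7 kcal/mol. Across 154 counted pairs of 112 reactions in this class, a single barrier moves by a median of 0.8 kcal/mol, the gap of a pair by a median of 0.4 kcal/mol, signs left aside; eight of ten gaps stay within 1.0 kcal/mol; the order that is called at B3LYP-D3(BJ)/def2-SVP, in 79 pairs, stands at ωB97M-V/def2-TZVP in 65, is turned round in none and is too close to call in 14; this pair is among those counted. For a further pair of this class, the gap at ωB97M-V/def2-TZVP is usually found within 1.0 kcal/mol of the gap at B3LYP-D3(BJ)/def2-SVP; against a gap's 0.4 kcal/mol, a barrier's own median move is 0.8 kcal/mol: twice as much or more; none of these numbers says how accurate either level is. Here the gap moves by 0.7 kcal/mol, which is within the allowance of 1.0 kcal/mol; the order of the two holds, with the 4-cyanophenyl member the lower at B3LYP-D3(BJ)/def2-SVP as at ωB97M-V/def2-TZVP.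

How often such an estimate holds was counted on some computed cases of the class; for further cases it may hold less often.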